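Let us read the groups off the board before anything else: `C[N+:2](=[CH2:8])[N-:6]C(=O)C(F)(F)F.C[CH:4]=[CH2:3]>>C[N:2]1[CH2:8][CH2:3][C@H:4](C)[N:6]1C(=O)C(F)(F)F`. On the left, N2 carries a positive formal charge, a methyl group and a double bond to C8, a methylene end with two hydrogens. N6, joined to N2, carries the negative formal charge and a trifluoroacetyl group, whose carbonyl carbon sits directly on that nitrogen. In the partner, C4 bears a methyl group and C3 is a bare methylene end.

As drawn, from left to right, this step is a 1,3-dipolar cycloaddition of an azomethine imine to an alkene.

Reading across the arrow, we see that C8-C3 forms and N6-C4 forms. In the same step, C8-N2 drops to a single bond and C3-C4 drops to a single bond. The product holds a five-membered ring made of N2, C8, C3, C4 and N6, with the methyl group on C4 and the trifluoroacetyl group on N6.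

The saddle point between these two ends has the endo shape. We have its geometry, and those of the minima on both sides, optimised at B3LYP-D3(BJ)/def2-SVP. Two further levels, B3LYP-D3(BJ)/6-31G(d) and M06-2X/6-31G(d), are single points on those geometries. Three questions go on the board. How high is the barrier at the geometry's own level? What does each single point give? And how far does each stand from the geometry's own level?

What follows is electronic energy at B3LYP-D3(BJ)/def2-SVP in the gas phase, with each barrier counted from the separated molecules, wherever nothing else is named. We begin with the saddle point itself, and the calculation finds a 4.8 kcal/mol barrier above the separated molecules, in electronic energy at B3LYP-D3(BJ)/def2-SVP in the gas phase. Our first single point brings a 3.8 kcal/mol barrier above the separated molecules, in electronic energy at B3LYP-D3(BJ)/6-31G(d)//B3LYP-D3(BJ)/def2-SVP in the gas phase. The second single point brings a 7.5 kcal/mol barrier above the separated molecules, in electronic energy at M06-2X/6-31G(d)//B3LYP-D3(BJ)/def2-SVP in the gas phase.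

Now we turn to the far end of the path, the product against the two starting molecules. Here we write down a reaction energy of -47.3 kcal/mol between the separate, relaxed molecules of the two sides, in electronic energy at B3LYP-D3(BJ)/def2-SVP in the gas phase. The first single point has a reaction energy of -47.7 kcal/mol between the separate, relaxed molecules of the two sides, in electronic energy at B3LYP-D3(BJ)/6-31G(d)//B3LYP-D3(BJ)/def2-SVP in the gas phase. The second has a reaction energy of -54.1 kcal/mol between the separate, relaxed molecules of the two sides, in electronic energy at M06-2X/6-31G(d)//B3LYP-D3(BJ)/def2-SVP in the gas phase.

That leaves our third question, and we take the barriers in the same order. Set against B3LYP-D3(BJ)/def2-SVP, B3LYP-D3(BJ)/6-31G(d)//B3LYP-D3(BJ)/def2-SVP moves the barrier, counted from the separated molecules, by 1.0 kcal/mol: the two values count as about the same; both barriers are in electronic energy in the gas phase. Next, set against B3LYP-D3(BJ)/def2-SVP, M06-2X/6-31G(d)//B3LYP-D3(BJ)/def2-SVP raises the barrier, counted from the separated molecules, by 2.7 kcal/mol; both barriers are in electronic energy in the gas phase. Outside that comparison, ωB97M-V/def2-TZVP, which benchmarks usually find more accurate, gives this step a barrier of 11.4 kcal/mol and a reaction energy of -48.3 kcal/mol on the same geometries.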